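A: Take the reaction as drawn: `COC(=O)C[C:4]#[N+:3][CH-:6]/[CH:2]=[CH:5]/C>>COC(=O)C[C:4]1=[N:3][CH:6]=[CH:2][C@H:5]1C`. On the left, C4 carries a methylene group, and that methylene bears the methyl ester. C5 carries a methyl group and C2 carries only hydrogen. N3 stands between C4 and C6 and holds the formal positive charge, while C6 holds the formal negative charge. C6 is joined to C2, and C2 is joined to C5 by a double bond.

B: So the two ends of the chain are C4 and C5. What does the right side show?

A: The product holds a five-membered ring and carries no formal charges. In that ring C4 and C5 are joined, the methyl group stays on C5, and the side chain with the ester stays on C4.

B: Which bonds does the drawing change?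

A: C4-C5 forms. C2-C5 drops to a single bond, N3-C4 drops from a triple to a double bond, and C6-C2 rises to a double bond.

B: What do we call the step?

A: As drawn, from left to right, this step is a 1,5-electrocyclisation of a C-vinyl nitrile ylide.

B: Then we can follow it. What conventions do we take for the numbers?

A: For the path, here the level is B3LYP-D3(BJ)/def2-SVP in the gas phase, energies are told in electronic energy and a barrier is measured from the minimum at the reactant end of the path, save where something else is named. For the bonds, the bond orders are of Wiberg's kind, in the IAO basis.

B: Where does the transition state lie?

A: The transition state comes at 33% of the stretch of the path in which the bonds change. Look at C4 and C5 there: the point at 33% of the stretch of the path in which the bonds change has an electronic energy at B3LYP-D3(BJ)/def2-SVP in the gas phase of 11.5 kcal/mol above the minimum at the reactant end of the path, with 2.45 Å for C4-C5 (bond order 0.30).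

B: How high is the barrier to joining C4 and C5?

A: For C4-C5 the calculation finds an 11.5 kcal/mol barrier at B3LYP-D3(BJ)/def2-SVP in the gas phase, in electronic energy, above the minimum at the reactant end of the path. For the same bond there is also a 9.2 kcal/mol barrier at ωB97M-V/def2-TZVP//B3LYP-D3(BJ)/def2-SVP in the gas phase, in electronic energy, above the minimum at the reactant end of the path.

B: How far has C4-C5 come at the transition state?

A: At the transition state the forming bond stands at 24% of its change in bond order; under 40% counts as early and over 60% as late, so it is early; the per cent of the stretch measures something else, the place on the way. Along the path the bonds change in one stage.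

B: Where on the stretch does C4-C5 reach the middle of its change?

A: C4-C5 reaches half of its change at 54% of the stretch of the path in which the bonds change.

B: And C4-C5 at the next point we look at?

A: The point at 76% of the stretch of the path in which the bonds change has an electronic energy at B3LYP-D3(BJ)/def2-SVP in the gas phase of 3.3 kcal/mol below the minimum at the reactant end of the path, with 1.91 Å for C4-C5 (bond order 0.79). The point at 76% of that stretch is not the path's end: its energy stands 37.5 kcal/mol above the minimum at the product end of the path. The whole step carries a -40.8 kcal/mol reaction energy at B3LYP-D3(BJ)/def2-SVP in the gas phase, in electronic energy, between the minima at the two ends of the path. B3LYP-D3(BJ)/def2-SVP puts this step's reaction energy too high: on the same geometries ωB97M-V/def2-TZVP gives -49.6 kcal/mol.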